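Problem as set: take the fragmentation `C[C:8](O[CH:5](N)[CH:3](N)[CH3:4])=[O:6]>>C[C:8]1([OH:6])O[CH:5]1N.N[CH:3]=[CH2:4]`. How high is the barrier, and which of the two forming bonds, C5-C8 or O6-H4, is further along at the transition state? The convention: what follows is electronic energy at B3LYP-D3/TZVP in the gas phase wherever nothing else is named, with each barrier counted from the reactant as the data set optimised it on its own. The saddle point and the energies, at B3LYP-D3/TZVP, come from the RGD1 data set, which assigned the saddle point to this reaction with a trained classifier and reports no path followed from it at a DFT level; ours, on the data set's geometries, are the bond orders and charges, at B3LYP-D3(BJ)/def2-SVP.

Solution. I read the structures before anything else. The reactant `C[C:8](=[O:6])O[CH:5](N)[CH:3]([CH3:4])N` is an acetate ester. The ester oxygen is bonded to C5, which bears an amino group. C5 is bonded to C3, which bears a second amino group and the methyl carbon C4. H4 is one of the hydrogens on C4, and O6 is the carbonyl oxygen on C8. The products are `C[C:8]1([OH:6])O[CH:5]1N` and `[CH2:4]=[CH:3]N`. In the ring product C5-C8 is a new bond, so C5, C8 and the ester oxygen make a three-membered ring. O6-H4 forms too, which makes O6 a hydroxyl oxygen. C5-C3 breaks and C4-H4 breaks. C3-C4 rises to a double bond and C8-O6 drops to a single bond. The reacting atoms C8, O6, H4, C4, C3 and C5 close a ring of six atoms at the saddle point.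

What would one expect from the structures alone? The forecaster reasoned that the hydrogen comes from an unactivated methyl group and that loosening it would cost energy with nothing gained in return. It reasoned that the bond from C5 to C3 would have nothing polar pushing it apart, and it thought that the two amino groups would help only somewhat. The forecaster argued that closing the small ring on the carbonyl carbon would leave a product much less stable than the reactant. The barrier was expected to be well above usual pericyclic values. For the geometry, the forecaster pictured the hydrogen as largely handed over to the oxygen but still shared. It expected the new carbon-carbon bond to be long and only partly made, since ring closure was thought to come behind the hydrogen shift and the cleavage.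

Now the energies. For the climb the calculation gives a barrier of 79.8 kcal/mol in electronic energy at B3LYP-D3/TZVP in the gas phase (above the reactant as the data set optimised it on its own). On the barrier: the blind forecast of 65.0 kcal/mol for the barrier in electronic energy at B3LYP-D3/TZVP in the gas phase (above the reactant as the data set optimised it on its own) came out 14.8 kcal/mol too low. Between the two sides the calculation gives a reaction energy in electronic energy at B3LYP-D3/TZVP in the gas phase (between the molecules of the two sides, each as the data set optimised it on its own) that comes to 52.9 kcal/mol. For the way back it gives a 26.9 kcal/mol reverse barrier in electronic energy at B3LYP-D3/TZVP in the gas phase (above the separate products, each as the data set optimised it on its own).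

Next the geometry of the six-atom ring. The saddle point has C5-C8 at 1.69 Å and O6-H4 at 1.81 Å and C5-C3 at 2.54 Å and C4-H4 at 1.12 Å at the transition state. On the ring-closing distance: the forecast of 2.05 Å for C5-C8 came out 0.36 Å too long. On the distance from hydrogen to oxygen: the forecast of 1.35 Å for O6-H4 came out 0.46 Å too short.

How far has each bond changed? A note on definitions for later: charges are IAO charges and bond orders are Wiberg bond orders in the IAO basis, at B3LYP-D3(BJ)/def2-SVP on the data set's geometries. For the two forming bonds, the bond order of O6-H4 at the transition state, 0.10, is smaller than that of C5-C8, 0.62. As shares of the change: C5-C8 has made 66% of its change in bond order at the transition state, and O6-H4 has made 11% of its change in bond order. The forecaster's guess that ring closure would come behind the hydrogen shift did not hold. For the two breaking bonds, the bond order of C5-C3 at the transition state, 0.20, is smaller than that of C4-H4, 0.82. Their shares: C5-C3 has made 78% of its change in bond order at the transition state, and C4-H4 has made 14% of its change in bond order. On the two bonds to the hydrogen: C4-H4 and O6-H4 are about equally far along at the transition state. For the spread among the four bonds the calculation gives a synchronicity of 0.53 at the transition state.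

Where does the charge sit around the hydrogen? The calculation gives a charge of -0.42 e on C4 at the transition state, a charge of 0.20 e on H4 and a charge of -0.57 e on O6.

In short: a barrier of 79.8 kcal/mol in electronic energy at B3LYP-D3/TZVP in the gas phase (above the reactant as the data set optimised it on its own); C5-C8 further along than O6-H4 at the transition state.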